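The cyclopropyl member: `F[B-:1](F)([CH2:4][CH:7]=[CH2:6])[N+:8](C1CC1)=[CH2:9]>>F[B:1](F)[N:8](C1CC1)[CH2:9][CH2:6][CH:7]=[CH2:4]`. The (methoxycarbonyl)methyl member: `COC(=O)C[N+:8]([B-:1](F)(F)[CH2:4][CH:7]=[CH2:6])=[CH2:9]>>COC(=O)C[N:8]([B:1](F)F)[CH2:9][CH2:6][CH:7]=[CH2:4]`. Taken from left to right as drawn, each of the two reactions is a transfer of the allyl group from boron to the imine carbon within the adduct of an allylborane with an imine, over a ring of six, giving an aminoborane.

Both members share one reacting core with the same labelled atoms. The left-hand side of each reaction is a single molecule in which B1 carries two fluorine atoms, a negative formal charge and an allyl group attached through C4, with a double bond between C6 and C7. B1 is bonded to N8, which bears a positive formal charge and a double bond to the methylene carbon C9. The right-hand side of each reaction is again a single molecule, now with no formal charges. It has a new bond, C6-C9, and C4-B1 is lost. N8-C9 drops to a single bond, C6-C7 drops to a single bond, and C7-C4 rises to a double bond. N8 now carries a four-carbon chain that starts at C9 and ends in the C7-C4 double bond. The one group changed is the substituent on N8: a three-membered carbon ring in the cyclopropyl member, a methylene carbon bearing a methyl ester in the (methoxycarbonyl)methyl member. On both sides of both reactions this group sits on N8, an atom whose bonds change. The ester group stands one carbon away from N8.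

For both members the reaction energy is taken between the reactant and the product, each at its lowest located minimum, right-hand side less left-hand side; structures are not part of the comparison: reactants and products are those of B3LYP-D3(BJ)/def2-SVP, and so are the harmonic frequencies; lower means further towards the negative; at 1.0 kcal/mol or less apart, two reaction energies are too close to call; what is compared throughout is the reaction energy at B3LYP-D3(BJ)/def2-SVP in the gas phase; the conditions behind a free energy are an ideal gas at 1 atm for each molecule, and 298.15 K. For the reaction energy in electronic energy the calculation returns -24.6 kcal/mol for the cyclopropyl member and -25.7 kcal/mol for the (methoxycarbonyl)methyl member; the (methoxycarbonyl)methyl member's reaction energy is the lower of the two, by 1.1 kcal/mol. The reaction energies in free energy are -23.6 kcal/mol (the cyclopropyl member) and -25.3 kcal/mol (the (methoxycarbonyl)methyl member): a difference of 1.7 kcal/mol, and the (methoxycarbonyl)methyl member lies lower. The (methoxycarbonyl)methyl member's reaction energy less the cyclopropyl member's equals the energy of an exchange on paper, in which the (methoxycarbonyl)methyl member's reaction runs forwards and the cyclopropyl member's backwards. The cyclopropyl member's reaction energy shifts by +1.0 kcal/mol between electronic energy and free energy; the (methoxycarbonyl)methyl member's shifts by +0.4 kcal/mol: the difference goes from -1.1 kcal/mol to -1.7 kcal/mol, a change of 0.6 kcal/mol. Within the class (182 counted pairs from 134 reactions), 0.5 kcal/mol is the median size of a difference's change, 1.7 kcal/mol that of a reaction energy's shift; in eight pairs out of ten the change is 0.9 kcal/mol or less; 102 pairs can be ranked in electronic energy, and in free energy the ranking is unchanged in 87, reversed in none and lost, as too close, in 15; this pair is one of the pairs counted for the class. For a pair of the class that was not counted, estimate the difference in free energy by the one in electronic energy; eight times out of ten the two lie within 0.9 kcal/mol; the lower member stays the lower in 87 of 102 pairs that can be ranked; a difference changes by 0.5 kcal/mol in the median, a reaction energy on its own shifts by 1.7 kcal/mol: at least twice as much; the accuracy of the harmonic treatment is not what these counts test. The rule, applied to this pair, misses by 0.6 kcal/mol, within the 0.9 kcal/mol allowed; the ranking is the same both times: the (methoxycarbonyl)methyl member lies lower in electronic energy and in free energy.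

How often such an estimate holds was counted on some computed cases of the class; for further cases it may hold less often.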